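`CCC[N+:6]([B-:1](Cl)(Cl)[CH2:4][CH:5]=[CH2:7])=[CH2:8]`

The ring to look at has six atoms: B1, C4, C5, C7, C8 and N6. The reaction as drawn is `CCC[N+:6]([B-:1](Cl)(Cl)[CH2:4][CH:5]=[CH2:7])=[CH2:8]>>CCC[N:6]([B:1](Cl)Cl)[CH2:8][CH2:7][CH:5]=[CH2:4]`. As drawn, from left to right, this step is a transfer of the allyl group from boron to the imine carbon within the adduct of an allylborane with an imine, over a ring of six, giving an aminoborane. In the reactant, B1 carries two chlorines, C4 of the allyl group and N6, and N6 carries a double bond to C8. Reading across the arrow, C7-C8 forms and C4-B1 breaks. C5-C4 rises to a double bond, while C7-C5 and N6-C8 each drop to a single bond. At the saddle point the ring is a boat.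

How high is that saddle point? The question is incomplete until we know what is counted, and from where. Here is the convention: unless something else is named, an energy here is an electronic energy at ωB97M-V/def2-TZVP on geometries from B3LYP-D3(BJ)/def2-SVP in the gas phase and a barrier is counted from the reactant at its lowest located minimum. On that convention the step has an 18.8 kcal/mol barrier in electronic energy above the reactant at its lowest located minimum at ωB97M-V/def2-TZVP//B3LYP-D3(BJ)/def2-SVP in the gas phase.

Is that the only correct number for this saddle point? Each further term has to be checked in turn. Vibration at its zero point comes next, and the calculation has an 18.6 kcal/mol barrier in electronic energy with zero-point energy above the reactant at its lowest located minimum at ωB97M-V/def2-TZVP//B3LYP-D3(BJ)/def2-SVP in the gas phase. At B3LYP-D3(BJ)/def2-SVP in the gas phase, electronic energy with zero-point energy in place of electronic energy moves the barrier, counted from the reactant at its lowest located minimum, by 0.2 kcal/mol: the two values count as about the same.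

The enthalpy of activation is the difference in enthalpy between the saddle point and the reactant, each with its thermal energy and its pressure-volume term included. For this step the figure is a 17.9 kcal/mol barrier in enthalpy above the reactant at its lowest located minimum at ωB97M-V/def2-TZVP//B3LYP-D3(BJ)/def2-SVP in the gas phase. At B3LYP-D3(BJ)/def2-SVP in the gas phase, enthalpy in place of electronic energy moves the barrier, counted from the reactant at its lowest located minimum, by 0.9 kcal/mol: the two values count as about the same.

What happens once free energy is the measure? The saddle point then stands at a 19.9 kcal/mol barrier in free energy (harmonic, 1 atm) above the reactant at its lowest located minimum at ωB97M-V/def2-TZVP//B3LYP-D3(BJ)/def2-SVP in the gas phase. At B3LYP-D3(BJ)/def2-SVP in the gas phase, free energy (harmonic, 1 atm) in place of electronic energy raises the barrier, counted from the reactant at its lowest located minimum, by 1.1 kcal/mol.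

How much rests on the treatment of the low modes? With the Grimme treatment, the step shows a 19.6 kcal/mol barrier in free energy (low modes after Grimme, 1 atm) above the reactant at its lowest located minimum at ωB97M-V/def2-TZVP//B3LYP-D3(BJ)/def2-SVP in the gas phase. At B3LYP-D3(BJ)/def2-SVP in the gas phase, free energy (low modes after Grimme, 1 atm) in place of electronic energy moves the barrier, counted from the reactant at its lowest located minimum, by 0.8 kcal/mol: the two values count as about the same.

And the standard state? With that choice changed, the harmonic treatment yields a 19.9 kcal/mol barrier in free energy (harmonic, 1 M) above the reactant at its lowest located minimum at ωB97M-V/def2-TZVP//B3LYP-D3(BJ)/def2-SVP in the gas phase. The Grimme treatment on the same footing yields a 19.6 kcal/mol barrier in free energy (low modes after Grimme, 1 M) above the reactant at its lowest located minimum at ωB97M-V/def2-TZVP//B3LYP-D3(BJ)/def2-SVP in the gas phase.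

Where does the step lead?

The path has a -22.9 kcal/mol reaction energy in electronic energy between the minima at the two ends of the path at ωB97M-V/def2-TZVP//B3LYP-D3(BJ)/def2-SVP in the gas phase.

The path also has a -23.5 kcal/mol reaction energy in electronic energy between the minima at the two ends of the path at B3LYP-D3(BJ)/def2-SVP in the gas phase.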